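`CC(C)[C:6]([CH2:1][CH2:5][CH:2]=[CH2:9])=[CH2:8]`

As drawn, `C=CCCC(=C)C(C)C` is a chain of six reacting carbons with an alkene at each end. C9 and C8 are terminal methylene carbons. C2 carries a hydrogen, whereas C6 carries the isopropyl group, the only substituent on the reacting skeleton. C1 and C5 are the two saturated methylene carbons in the middle of the chain. In the labelled reaction `CC(C)[C:6]([CH2:1][CH2:5][CH:2]=[CH2:9])=[CH2:8]>>CC(C)[C:6](=[CH2:1])[CH2:8][CH2:9][CH:2]=[CH2:5]`, C9-C8 forms and C5-C1 breaks. The double bonds change places: C2-C5 rises to a double bond and C1-C6 rises to a double bond, while C9-C2 drops to a single bond and C6-C8 drops to a single bond. The six reacting atoms make up a ring at the transition state, in the boat shape. Reactant and product are the same molecule, written with exchanged roles for its carbons.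

From that identity the forecaster reasoned that the path should be symmetric. It reasoned that whatever the breaking bond did would be mirrored by the forming one, so that the two bonds would change together. On the same ground the transition state was expected to be central. The forecaster pictured a single pericyclic event, and it expected one stage with no resting place on the way. For the barrier, the forecaster argued that the boat arrangement should cost something over the chair alternative. It thought that the isopropyl group on the middle carbon of one allyl fragment would give back a small part of that cost.

The path can now be followed from the reactant end. Two conventions come in front of the numbers: unless something else is named, an energy here is an electronic energy at B3LYP-D3(BJ)/def2-SVP in the gas phase, and a barrier is counted from the minimum at the reactant end of the path; and the bond orders are of Wiberg's kind, in the IAO basis and the charges are IAO charges. The thing to look at near the start of the stretch is the distance between the two methylene termini, set beside the state of the central single bond: 3% into the stretch of the path in which the bonds change, the electronic energy at B3LYP-D3(BJ)/def2-SVP in the gas phase stands at 17.2 kcal/mol above the minimum at the reactant end of the path; C9-C8 is 2.68 Å long (bond order 0.03), C5-C1 is 1.62 Å long (0.93).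

The next question is where the top lies. According to the calculation, the transition state comes at 52% of the stretch of the path in which the bonds change. On its position, the blind forecast that the transition state would be central holds: judged by how far the bond changes have come, the transition state is central. The climb to it comes out in the calculation as a barrier of 38.9 kcal/mol in electronic energy above the minimum at the reactant end of the path at B3LYP-D3(BJ)/def2-SVP in the gas phase. A second functional on the same geometry gives a barrier of 45.2 kcal/mol in electronic energy above the minimum at the reactant end of the path at ωB97M-V/def2-TZVP//B3LYP-D3(BJ)/def2-SVP in the gas phase. On the height, the blind forecast of 40.0 kcal/mol for the barrier in electronic energy above the minimum at the reactant end of the path at B3LYP-D3(BJ)/def2-SVP in the gas phase came out 1.1 kcal/mol too high, which counts as a hit.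

How do the two sigma bonds share the stretch? For the forming bond the calculation finds that C9-C8 reaches half of its change at 57% of the stretch of the path in which the bonds change. For the breaking bond it finds that C5-C1 reaches half of its change at 47% of that stretch. On the sequence, the blind forecast that the two bonds would change together along the path has the numbers leaning against it: they put the breaking of C5-C1 ahead of the forming of C9-C8, though not by enough on every measure for a firm call.

Beyond the top, the same two distances are worth reading again close to the product end, where the roles of the two contacts have been exchanged: 95% into the stretch of the path in which the bonds change, the electronic energy at B3LYP-D3(BJ)/def2-SVP in the gas phase stands at 18.0 kcal/mol above the minimum at the reactant end of the path; C9-C8 is 1.69 Å long (bond order 0.90), C5-C1 is 2.59 Å long (0.05).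

What remains is the form of the profile as a whole, and on that the blind forecast that the path would run in one stage holds: the path has a single stage.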